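`C/[CH:6]=[CH:8]/[CH2:5][B-:4](F)(F)[N+:3](CC#N)=[CH2:9]>>C[C@H:6]([CH2:9][N:3](CC#N)[B:4](F)F)[CH:8]=[CH2:5]`.

`C/[CH:6]=[CH:8]/[CH2:5][B-:4](F)(F)[N+:3](C1CC1)=[CH2:9]>>C[C@H:6]([CH2:9][N:3](C1CC1)[B:4](F)F)[CH:8]=[CH2:5]`.

The two reactions drawn here belong to one class: read from left to right, each is a transfer of the allyl group from boron to the imine carbon within the adduct of an allylborane with an imine, over a ring of six, giving an aminoborane.

Single change between the two: the group on N3, cyanomethyl in the cyanomethyl member, cyclopropyl in the cyclopropyl member. Every other atom is drawn alike, so one set of labels serves for both. Each reactant is one molecule with formal charges on two neighbouring atoms: plus on N3, minus on B4. N3 carries a double bond to C9, a methylene end. B4 carries two fluorines and is bonded to C5. C5 is bonded to C8, C8 is double-bonded to C6, and C6 bears a methyl group. The bond changes: C6-C9 forms and C5-B4 breaks. C8-C5 rises to a double bond, C6-C8 drops to a single bond, and N3-C9 drops to a single bond. The varied group sits on N3. No bond that forms or breaks ends on N3, but its ring neighbours C9 and B4 each hold one end of such a bond. In the cyanomethyl member the cyano group stands on the carbon bonded to N3; in the cyclopropyl member a carbon of the three-membered ring is bonded to N3. Each product is a neutral aminoborane: N3 is singly bonded to C9, B4 and the varied group, B4 has its two fluorines, and C9 is joined to C6, which carries the methyl group and C8, with C8 double-bonded to C5.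

The kind of energy and the level stay the same throughout: electronic energy, at B3LYP-D3(BJ)/def2-SVP; a gap is called only where it is larger than 1.0 kcal/mol; both members' barriers are counted from the reactant at its lowest located minimum; each structure is the one optimised in the gas phase, with the solvent model added by a single-point calculation. In the gas phase the barrier is 3.0 kcal/mol for the cyanomethyl member and 6.6 kcal/mol for the cyclopropyl member; the cyanomethyl member's is the lower by 3.6 kcal/mol. In a conductor-like polarizable continuum model of toluene one finds a barrier of 3.4 kcal/mol for the cyanomethyl member and of 7.7 kcal/mol for the cyclopropyl member: the cyanomethyl member has the lower barrier, by 4.3 kcal/mol. Between the gas phase and the conductor-like model of toluene the two barriers move by +0.4 kcal/mol (the cyanomethyl member) and +1.1 kcal/mol (the cyclopropyl member); the gap between the two, counted as the cyclopropyl member's barrier less the cyanomethyl member's, changes from +3.6 kcal/mol to +4.3 kcal/mol, by 0.7 kcal/mol. Among 182 counted pairs that 134 reactions of the class form, the sizes of the moves have these medians: 1.1 kcal/mol for a barrier, 0.3 kcal/mol for a gap; for eight of ten gaps the move is 0.6 kcal/mol or less; the order that is called in the gas phase, in 117 pairs, stands in the conductor-like model of toluene in 110, is turned round in none and is too close to call in 7; the class's count takes in this pair too. Should a further pair of this class come up, the gap in the gas phase carries over to the conductor-like model of toluene as it is, within 0.6 kcal/mol in eight cases of ten; the barriers themselves move at least twice as far: 1.1 kcal/mol in the median against 0.3 kcal/mol; none of these numbers says how accurate the continuum model is. Worked on this pair: a move of 0.7 kcal/mol, beyond the allowance of 0.6 kcal/mol; the order of the two holds, with the cyanomethyl member the lower in the gas phase as in the conductor-like model of toluene.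

How often such an estimate holds was counted on some computed cases of the class; for further cases it may hold less often.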